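Bonds to settle in `C[C:1]#[N+:7][CH-:6]/[CH:10]=[C:4](/c1cccc(C(F)(F)F)c1)[CH3:9]>>C/[CH:1]=[N:7]/[CH:6]=[CH:10]\[C:4](c1cccc(C(F)(F)F)c1)=[CH2:9]`: H9-C1 has to be made and H9-C9 has to be broken. As drawn, from left to right, this step is a [1,6] shift of hydrogen from a methyl group, cis to the dipole on the far carbon of the vinyl group, to the nitrile carbon of a C-vinyl nitrile ylide, giving a 2-azatriene.

Note to self on the reactant: C1 carries a methyl group and a triple bond to N7, and N7 has the formal plus charge. The other neighbour of N7, C6, has the formal minus charge and one hydrogen, and it is singly bonded to C10. C10 has one hydrogen and a double bond to C4. C4 bears the aryl group, a phenyl ring with a trifluoromethyl group meta to the point of attachment, and also C9, the methyl carbon that holds H9. The atoms from C9 to C1 make an open chain of six: C9, C4, C10, C6, N7, C1. H9 is on one end of that chain in the reactant and on the other end in the product.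

Along the chain, C9-C4 rises to a double bond, C4-C10 drops to a single bond, and C10-C6 rises to a double bond. The carbon-nitrogen triple bond at C1 becomes a double bond. New in the product: C1 bears the former H9 beside its methyl group, C9 is a methylene end, and the formal charges on N7 and C6 are gone.

Measured from the reactant at its lowest located minimum, the two barriers share one level, B3LYP-D3(BJ)/def2-SVP in the gas phase, which also gave geometries and harmonic frequencies; in this class one molecule passes through the saddle point. Zero-point energy is what a molecule's vibrations keep at absolute zero; a barrier takes in its change from starting point to saddle point. This step's correction, -2.2 kcal/mol, is the barrier with zero-point energy, 10.5 kcal/mol, less the electronic barrier, 12.7 kcal/mol. Four in five corrections among 166 counted steps of this class fall between -2.5 kcal/mol and -2.0 kcal/mol; the median is -2.2 kcal/mol; the step told here lies inside that range. The class's lesson for a further step: electronic barrier less 2.2 kcal/mol for the barrier with zero-point energy; a margin of 0.3 kcal/mol covered at least four in five counted steps. For this step the median correction gives 10.5 kcal/mol, the computed barrier 10.5 kcal/mol: a gap of 0.0 kcal/mol, inside the margin.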